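The reactant `CC(=O)CCO` is an open chain with a ketone at one end and a primary alcohol at the other. In the labelled form `C[C:3](C[CH2:4]O)=[O:8]` the carbonyl carbon C3 carries a methyl group, the carbonyl oxygen O8 and a methylene group. That methylene group links C3 to C4. C4 bears the hydroxyl group and the hydrogen H4 that takes part in the reaction. The product `C[C:3]1([OH:8])C[CH:4]1O` is a three-membered carbon ring made of C3, the methylene carbon and C4, with a hydroxyl group on each of the two ring carbons C3 and C4.

Comparison of the two drawings gives the list of bond changes. C4-C3 forms and closes the ring. O8-H4 forms and turns the carbonyl oxygen into a hydroxyl oxygen. C4-H4 breaks. C3-O8 drops to a single bond. The four reacting atoms C3, C4, H4 and O8 are joined in a ring of four atoms at the transition state.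

Several things remain open. How high is the barrier of such a hydrogen shift coupled to ring closure? Where on the path does the transition state lie? Which of the three bonds that form or break has come furthest there? Does the path pass through one stage or through several?

Two conventions are needed to follow the path. For the bonds, bond orders are Wiberg bond orders in the IAO basis. For the energies, unless something else is named, an energy here is an electronic energy at B3LYP-D3(BJ)/def2-SVP in the gas phase, and a barrier is counted from the minimum at the reactant end of the path.

The place to start is the reactant end of the stretch, where the distances from C4 to C3 and from O8 to H4 show how the four atoms stand: at 2% of the stretch of the path in which the bonds change the electronic energy at B3LYP-D3(BJ)/def2-SVP in the gas phase is 25.1 kcal/mol above the minimum at the reactant end of the path, with C4-C3 at 2.05 Å (bond order 0.09), O8-H4 at 2.40 Å (0.01), C4-H4 at 1.11 Å (0.89).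

Next comes the top of the profile, and with it the position of the saddle point. According to the calculation, the transition state lies at 70% of the stretch of the path in which the bonds change. There the hydrogen H4 sits between its old and its new partner: at 70% of the stretch of the path in which the bonds change the electronic energy at B3LYP-D3(BJ)/def2-SVP in the gas phase is 98.2 kcal/mol above the minimum at the reactant end of the path, with C4-C3 at 1.78 Å (bond order 0.47), O8-H4 at 1.37 Å (0.24), C4-H4 at 1.59 Å (0.18). As a summary of the bond changes, judged by how far the bond changes have come, the transition state is central.

The question of sequence can now be put bond by bond. For the bond that is given up, C4-H4 is further along than C4-C3 at the transition state, and at the transition state, C4-H4 is further along than O8-H4. For the two new bonds, at the transition state, O8-H4 is less advanced than C4-C3. As for the form of the profile, the path has a single stage.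

The height of the saddle point is the remaining energetic question. The path itself yields a 98.2 kcal/mol barrier in electronic energy above the minimum at the reactant end of the path at B3LYP-D3(BJ)/def2-SVP in the gas phase. A single-point energy on the same geometries gives a 96.6 kcal/mol barrier in electronic energy above the minimum at the reactant end of the path at ωB97M-V/def2-TZVP//B3LYP-D3(BJ)/def2-SVP in the gas phase.

What is left to inspect is the product end of the stretch, where H4 is to be looked for at O8 and the ring bond between C4 and C3 is to be read: at 95% of the stretch of the path in which the bonds change the electronic energy at B3LYP-D3(BJ)/def2-SVP in the gas phase is 61.9 kcal/mol above the minimum at the reactant end of the path, with C4-C3 at 1.73 Å (bond order 0.81), O8-H4 at 0.99 Å (0.78), C4-H4 at 2.04 Å (0.01).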